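`COC(=O)O[C:1]1=[CH:7][CH:6]=[CH:3][C@:8]1(C)[C:2](=O)OC`

C2-C8 breaks on both paths, and C2, the carbonyl carbon of the ester group, must form a new bond to a ring carbon. Which ring carbon it is makes the whole of the fork. The starting structure, `COC(=O)OC1=CC=C[C@]1(C)C(=O)OC`, is a five-membered carbon ring with one saturated corner that carries a methyl group and the ester group. The labels, in `COC(=O)O[C:1]1=[CH:7][CH:6]=[CH:3][C@:8]1(C)[C:2](=O)OC`, call that corner C8. Its two ring neighbours are C1, which bears the methoxycarbonyloxy group, and C3, which bears a hydrogen.

On the shift onto the substituted carbon, C2-C1 forms: `COC(=O)O[C:1]1=[CH:7][CH:6]=[CH:3][C@:8]1(C)[C:2](=O)OC>>COC(=O)O[C@@:1]1([C:2](=O)OC)[CH:7]=[CH:6][CH:3]=[C:8]1C`. C1 then holds the ester group and the methoxycarbonyloxy group, and C8 keeps its methyl group. On this path C8-C3 rises to a double bond and C7-C6 rises to a double bond, while C1-C7 drops to a single bond and C6-C3 drops to a single bond.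

On the shift away from the group, C2-C3 forms: `COC(=O)O[C:1]1=[CH:7][CH:6]=[CH:3][C@:8]1(C)[C:2](=O)OC>>COC(=O)O[C:1]1=[C:8](C)[C@@H:3]([C:2](=O)OC)[CH:6]=[CH:7]1`. Here C3 keeps its hydrogen and takes on the ester group, and C1 stays with its oxygen substituent. C8-C1 rises to a double bond and C6-C7 rises to a double bond, while C3-C6 drops to a single bond and C7-C1 drops to a single bond.

Two drawn products say nothing about what lies between them. What has to be known? For each path, the state of the two bonds at C2 at the transition state, the height of that transition state above the shared reactant, and the energy of each product. By bond order is meant the Wiberg bond order in the IAO basis, at B3LYP-D3(BJ)/def2-SVP.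

Start with the shift onto the substituted carbon. How far apart are the atoms at its transition state? The optimised structure has lengths of 1.94 Å for C2-C1 and 1.96 Å for C2-C8 at the transition state of the shift onto the substituted carbon path. A distance is a single measure, so what of the bond orders? C2-C1 has covered 42% of the way to its product bond order, and C2-C8 has covered 58% of the way to its product bond order.

The same two questions go to the shift away from the group. Its transition state has lengths of 1.88 Å for C2-C3 and 1.89 Å for C2-C8 at the transition state of the shift away from the group path. And the bond orders there? C2-C3 has covered 45% of the way to its product bond order, and C2-C8 has covered 54% of the way to its product bond order. Where does each transition state stand between reactant and product? The transition state is central in both paths.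

Geometry gives no height, and a height needs a convention. Unless something else is named, an energy here is an electronic energy at ωB97M-V/def2-TZVP on geometries from B3LYP-D3(BJ)/def2-SVP in the gas phase, and a barrier is counted from the reactant at its lowest located minimum. Both paths start from the same reactant. For the two transition states, from the shift away from the group path to the shift onto the substituted carbon path the barrier in electronic energy above the reactant at its lowest located minimum at ωB97M-V/def2-TZVP//B3LYP-D3(BJ)/def2-SVP in the gas phase goes up by 1.4 kcal/mol, from 31.6 kcal/mol to 33.0 kcal/mol. What verdict does that leave? On that count, the shift away from the group path is favoured over the shift onto the substituted carbon path, of the paths computed.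

A sceptic asks next about the method. Does the pair of barriers look the same with the energies from the geometry calculation? The barrier in electronic energy above the reactant at its lowest located minimum at B3LYP-D3(BJ)/def2-SVP in the gas phase on the shift away from the group path, 29.3 kcal/mol, and that on the shift onto the substituted carbon path, 30.2 kcal/mol, are about the same. And the products, which differ in where the double bonds lie? The reaction energy in electronic energy between the separate, relaxed molecules of the two sides at ωB97M-V/def2-TZVP//B3LYP-D3(BJ)/def2-SVP in the gas phase on the shift onto the substituted carbon path, -0.1 kcal/mol, is higher than that on the shift away from the group path, -2.9 kcal/mol.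

Now the transition states side by side, through the bond that breaks on both paths. How stretched is C2-C8 in each? C2-C8 at the transition state of the shift onto the substituted carbon path, 1.96 Å, is longer than that bond at the transition state of the shift away from the group path, 1.89 Å. And in bond order? The share of its change in bond order that C2-C8 has made at the transition state of the shift away from the group path, 54%, and that at the transition state of the shift onto the substituted carbon path, 58%, are about the same. Does the C2-C8 distance at the transition state go along with the barrier here?

In this pair the lower barrier in electronic energy above the reactant at its lowest located minimum at ωB97M-V/def2-TZVP//B3LYP-D3(BJ)/def2-SVP in the gas phase goes with the shorter C2-C8 distance at the transition state.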